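`COC(=O)C[C:8]#[N+:1][S-:3].COC(=O)O[CH:4]=[CH2:5]`

I start with what is drawn. The dipole is a chain of three atoms, C8, N1 and S3. One member is `COC(=O)C[C:8]#[N+:1][S-:3]`, the other is `CCCC#[N+][S-]`. The partner in both is `[CH2:5]=[CH:4]OC(=O)OC`, with its oxygen on C4 and a bare methylene end at C5.

I commit to the bonds. C8-C4 forms, S3-C5 forms, C8-N1 drops to a double bond, and C4-C5 drops to a single bond. The product `COC(=O)CC1=NSC[C@H]1OC(=O)OC` has a five-membered ring.

Now the one change. The group on C8 is (methoxycarbonyl)methyl in one member and propyl in the other. C8 gains a bond, so the change sits directly on a reacting atom. In both groups a methylene is bonded to C8. In the first, an ester carbonyl stands one carbon away from C8.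

What was forecast from the structures alone? The forecaster reasoned that the oxygen on C4 would raise the alkene's occupied orbital. It reasoned that the barrier would then depend mainly on the height of the dipole's empty orbital. The forecaster expected the ester group to withdraw density from C8 through the methylene spacer and to lower that empty orbital. It expected the propyl group to do the opposite. The forecaster expected the (methoxycarbonyl)methyl member to have the lower barrier. It expected that effect to be attenuated by the one saturated carbon.

The level is ωB97M-V/def2-TZVP//B3LYP-D3(BJ)/def2-SVP in the gas phase and the energies are given in electronic energy, unless something else is named; a barrier is counted from the separated molecules. On the order of the two members, the blind forecast that the (methoxycarbonyl)methyl member would have the lower barrier holds: the barrier in electronic energy above the separated molecules at ωB97M-V/def2-TZVP//B3LYP-D3(BJ)/def2-SVP in the gas phase for the propyl member, 10.7 kcal/mol, is higher than that for the (methoxycarbonyl)methyl member, 7.5 kcal/mol. The blind forecast of 1.2 kcal/mol for the gap by which the (methoxycarbonyl)methyl member would lie below the other, both barriers taken in electronic energy above the separated molecules at ωB97M-V/def2-TZVP//B3LYP-D3(BJ)/def2-SVP in the gas phase, came out 2.0 kcal/mol too small, which counts as a hit. With the group swapped, the barrier in electronic energy above the separated molecules at ωB97M-V/def2-TZVP//B3LYP-D3(BJ)/def2-SVP in the gas phase of the propyl member lies 3.2 kcal/mol above that of the (methoxycarbonyl)methyl member.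

Now I go to the transition states. The changed group stands on C8. The bond to ask about is C8-C4, and then S3-C5. By bond order is meant the Wiberg bond order in the IAO basis, by charge the IAO charge, at B3LYP-D3(BJ)/def2-SVP. At the transition state of the (methoxycarbonyl)methyl member, C8-C4 and S3-C5 are about equally far along, and at the transition state of the propyl member, C8-C4 and S3-C5 are about equally far along. I place the saddle points on the path: the transition state is early in both members. I set the two side by side, and the two members are about the same in the mean share of their change in bond order that the two forming bonds have made, the charge on C8, the charge on S3, the charge on C4, the charge on C5 and the synchronicity, all at the transition state.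

I follow the step to its end at the ring, and the reaction energy in electronic energy between the separate, relaxed molecules of the two sides at ωB97M-V/def2-TZVP//B3LYP-D3(BJ)/def2-SVP in the gas phase for the propyl member, -49.0 kcal/mol, is higher than that for the (methoxycarbonyl)methyl member, -54.5 kcal/mol. I return to the barriers, and the barrier in electronic energy above the separated molecules at B3LYP-D3(BJ)/def2-SVP in the gas phase for the propyl member, 5.5 kcal/mol, is higher than that for the (methoxycarbonyl)methyl member, 1.0 kcal/mol.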